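From the structures alone, the forecaster thought of the tertiary carbon carrying the sulfur as the place to begin. The reaction as drawn is `C[C:1](C)(/[CH:3]=[CH:2]/c1ccc(Cl)cc1)[S:6][C:4]#[N:8]>>C[C:1](C)=[CH:3][C@H:2](c1ccc(Cl)cc1)[N:8]=[C:4]=[S:6]`. As drawn, from left to right, this step is a [3,3]-sigmatropic rearrangement of an allylic cyanate or thiocyanate to an isocyanate or isothiocyanate. In the reactant, C1 carries two methyl groups and S6, and C3 links C1 to C2, which bears the chlorophenyl ring. S6 is bonded to C4, and C4 is joined to N8 by a triple bond. In the product, C2 bears N8, the chlorophenyl ring and one hydrogen, and C1 keeps its two methyl groups. The S6-C1 bond breaks and the N8-C2 bond forms. C3-C2 drops to a single bond, C4-N8 drops to a double bond, and C1-C3 and C4-S6 each rise to a double bond.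

The forecaster reasoned that the two methyl groups on C1 would give that carbon tertiary allylic cation character as the sulfur left. It reasoned that the chlorophenyl ring on C2 would stabilize positive charge on the carbon receiving the nitrogen. The forecaster judged the thiocyanate fragment to be a good leaving anion. The forecaster pictured an allyl cation held tightly against a thiocyanate anion. S6-C1 should then be stretched beyond a normal single bond at the saddle point, and N8-C2 should still be long. The product was expected to gain a trisubstituted alkene and the isothiocyanate linkage. The loss of conjugation between the alkene and the aryl ring was expected to offset part of that gain. The forecaster concluded that the net release of energy would be moderate. The transition state should therefore sit roughly midway between reactant and product. The forecaster argued that the tertiary and benzylic positions would keep the barrier down by stabilizing cation character.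

The geometry of the saddle point is the natural place to start. For the forming bond, the product supplies the reference, with N8-C2 at 1.45 Å at the product end of the path. The optimised saddle point then has N8-C2 at 2.18 Å at the transition state. The forecast of 2.30 Å for N8-C2 was 0.12 Å too long, which counts as a hit. The breaking bond starts from S6-C1 at 1.93 Å at the reactant end of the path, and the saddle point has S6-C1 at 3.01 Å at the transition state. The forecast of 2.60 Å for S6-C1 was 0.41 Å too short.

Electronic structure at the same point comes next. The bond orders are of Wiberg's kind, in the IAO basis and the charges are IAO charges, at B3LYP-D3(BJ)/def2-SVP. The two drawn bonds show an N8-C2 bond order of 0.28 at the transition state and an S6-C1 bond order of 0.12. The thiocyanate unit has a C4-S6 bond order of 1.56 and an N8-C4 bond order of 2.36. The allyl chain has a C1-C3 bond order of 1.58 and a C3-C2 bond order of 1.31. The sulfur atom carries 0.18 e on S6 at the reactant end of the path and -0.11 e on S6 at the transition state. The nitrogen atom carries -0.24 e on N8 at the reactant end of the path and -0.35 e on N8 at the transition state.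

How far have the two drawn bonds come? N8-C2 has covered 29% of the way to its product bond order, and S6-C1 has covered 86% of the way to its product bond order. The two forming and breaking bonds have made 57% of their change in bond order on average. The blind forecast that the transition state would be central holds: the transition state is central. The path has a single stage, and along the path N8-C2 lags behind S6-C1.

The energies of the step remain. Energies are given in electronic energy at ωB97M-V/def2-TZVP//B3LYP-D3(BJ)/def2-SVP in the gas phase and a barrier is counted from the minimum at the reactant end of the path, unless something else is named. The two ends of the path lie apart by a -1.7 kcal/mol reaction energy at ωB97M-V/def2-TZVP//B3LYP-D3(BJ)/def2-SVP in the gas phase, in electronic energy, between the minima at the two ends of the path. Continuum treatments of a solvent give a view of the climb. The barrier, counted from the minimum at the reactant end of the path, falls by 2.5 kcal/mol on the way from the gas phase into the SMD (solvation model based on density) continuum model of acetonitrile, at B3LYP-D3(BJ)/def2-SVP, in electronic energy. The barrier, counted from the minimum at the reactant end of the path, falls by 1.5 kcal/mol on the way from the gas phase into the SMD (solvation model based on density) continuum model of toluene, at B3LYP-D3(BJ)/def2-SVP, in electronic energy. The height of the saddle point across the functionals is the last question. The barrier in electronic energy above the minimum at the reactant end of the path in the gas phase, always with the saddle point and the minima on both sides as optimised at B3LYP-D3(BJ)/def2-SVP, comes to 13.7 kcal/mol at B3LYP-D3(BJ)/def2-SVP, 17.5 kcal/mol at PBE0-D3(BJ)/def2-SVP, 17.9 kcal/mol at PBE0-D3(BJ)/def2-TZVP, 21.4 kcal/mol at ωB97X-D/def2-TZVP and 22.8 kcal/mol at ωB97M-V/def2-TZVP. The blind forecast of 22.0 kcal/mol for the barrier in electronic energy above the minimum at the reactant end of the path at ωB97M-V/def2-TZVP//B3LYP-D3(BJ)/def2-SVP in the gas phase was 0.8 kcal/mol too low, which counts as a hit.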